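The bonds to be made in `C[C:6](C)=[C:4]=O.c1coc([C:5]#[CH:1])c1>>C[C:6]1(C)[C:4](=O)[C:5](c2ccco2)=[CH:1]1` are C6-C1 and C4-C5, and the bonds to be reduced in order are C6-C4 and C5-C1. The step drawn here, read from left to right, is a [2+2] cycloaddition of a ketene with an alkyne to a cyclobutenone. In `C[C:6](C)=[C:4]=O`, the central carbon C4 carries the oxygen atom through one double bond and is joined to C6 through a second double bond. C4 has no other neighbour and bears no hydrogen. C6 bears two methyl groups, and these are its only substituents. The alkyne `[CH:1]#[C:5]c1ccco1` is terminal: C1 bears one hydrogen, and C5 bears a furan ring, a five-membered ring of four carbons and one oxygen. The ring is attached to C5 through the ring carbon next to its oxygen. None of the furan atoms is among the reacting atoms, and neither of the methyl groups is either. The pairing of the ends is fixed by the labels: C4, the carbon bearing oxygen, joins C5, the carbon bearing the furan ring, and C6, the carbon bearing the two methyl groups, joins C1, the carbon bearing hydrogen. C6-C4 drops to a single bond. The triple bond C5-C1 becomes a double bond. No atom leaves and no hydrogen shifts, so the product contains every atom of both reactants. New in `C[C:6]1(C)[CH:1]=[C:5](c2ccco2)[C:4]1=O` is a four-membered ring of C6, C4, C5 and C1, in which C4 is a ring carbonyl carbon and C6 is a saturated ring carbon bearing both methyl groups, while C5 keeps the furan ring and C1 keeps its hydrogen on the ring double bond. Electronic energies in the gas phase, barriers from the separated molecules; both levels on geometries from B3LYP-D3(BJ)/def2-SVP. This step's barrier is 29.9 kcal/mol at M06-2X/def2-TZVP and 29.0 kcal/mol at ωB97M-V/def2-TZVP: it moves by -0.9 kcal/mol. Its class, 51 steps computed alike, has a median of -0.8 kcal/mol for that change, with eight of ten from -1.4 kcal/mol to +0.3 kcal/mol: this step lies inside that span. For a next step of this class computed alike: add the class's median to the barrier at M06-2X/def2-TZVP and allow for 1.1 kcal/mol: in eight of ten or more of these steps the sum lay that near the barrier at ωB97M-V/def2-TZVP. On this step itself 29.9 kcal/mol with the median added gives 29.1 kcal/mol, 0.1 kcal/mol from the 29.0 kcal/mol at ωB97M-V/def2-TZVP: within that allowance; with nothing added the two barriers lie 0.9 kcal/mol apart; this step is itself among the 51 steps counted.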